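Two neighbouring carbons of the five-membered ring carry all the substituents in this reaction: `C[C@@:7]1([CH:4]=O)[CH:8]=[CH:2][CH:9]=[C:3]1C(F)F>>C[C:7]1=[CH:8][CH:2]=[CH:9][C@:3]1(C(F)F)[CH:4]=O`.

The step drawn here, read from left to right, is a [1,5]-sigmatropic shift of an acyl group around a cyclopentadiene ring.

What sits on those two carbons at the start? C7 is the saturated ring carbon. It bears a methyl group and a formyl group, whose carbon is C4, and its two ring neighbours are C8 and C3, which gives it four carbon neighbours. C3 is a doubly bonded ring carbon and bears a difluoromethyl group.

What does the rest of the ring hold? C8, C2 and C9 each carry one hydrogen and no other group. The reactant has two ring double bonds, C2-C8 and C3-C9, and a ring single bond, C9-C2, links them. C7 stands between the two ends of this diene.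

Which bonds to the formyl group change? C4-C7 breaks and C4-C3 forms in the same step. C4 keeps its hydrogen and its oxygen as drawn, and the single bond between C7 and C3 stands on both sides of the reaction.

What happens to the double bonds of the ring? C7-C8 rises to a double bond and C9-C2 rises to a double bond. C3-C9 drops to a single bond and C2-C8 drops to a single bond.

What is new in the product `C[C:7]1=[CH:8][CH:2]=[CH:9][C@@:3]1([CH:4]=O)C(F)F`? C3 is now the saturated ring carbon and bears the formyl group beside its difluoromethyl group. C7 bears the methyl group alone and is doubly bonded to C8.

In this class one molecule passes through the saddle point; level, geometries and harmonic frequencies: B3LYP-D3(BJ)/def2-SVP, gas phase; both barriers count from the reactant at its lowest located minimum. Added here is the change in zero-point energy, the energy that a molecule's vibrations keep even at absolute zero. 13.8 kcal/mol in electronic energy, 12.9 kcal/mol with zero-point energy: a correction of -0.9 kcal/mol. Over 145 counted reactions of the class: a median of -1.0 kcal/mol, -1.5 kcal/mol to -0.8 kcal/mol for four in five. Taking 1.0 kcal/mol off the electronic barrier of each of these reactions gave the one with zero-point energy to within 0.5 kcal/mol in at least four cases in five: the margin to keep. Here: 12.8 kcal/mol with the median correction, 12.9 kcal/mol by the calculation: 0.1 kcal/mol apart, inside the margin.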